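`F[C:5]F.C[C:4](C(F)(F)F)=[CH2:9]`

C5-C9 and C5-C4 have to be made, and C9-C4 has to give up its double bond, in `F[C:5]F.C[C:4](C(F)(F)F)=[CH2:9]>>C[C@@:4]1(C(F)(F)F)[C:5](F)(F)[CH2:9]1`. The step drawn here, read from left to right, is an addition of a singlet carbene to an alkene (cyclopropanation).

The left side holds two separate molecules. The carbene is difluorocarbene, `F[C:5]F`. Its carbon, C5, carries two fluorine atoms and has no other neighbour, which leaves it with two bonds as drawn. The alkene is `C[C:4](C(F)(F)F)=[CH2:9]`, and its double bond joins C4 to C9. The two ends of that double bond carry different things. C9 is a plain methylene end with two hydrogens. C4 is the inner carbon, and it bears a methyl group and a trifluoromethyl group.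

The right side holds a single molecule, `C[C@@:4]1(C(F)(F)F)[C:5](F)(F)[CH2:9]1`, which is a cyclopropane. Its ring has three members, all of them carbon. The carbene brings one ring atom and the alkene brings the other two. Nothing is lost as a by-product: every atom of both starting molecules ends up in this one product. Neither starting molecule has a stereocentre. In the product, C4 carries four different groups and is drawn as one mirror form.

Both reaction energies are differences between the separate, relaxed molecules of the two sides, product side less reactant side; throughout this class two molecules become one; energies, geometries and harmonic frequencies alike come from B3LYP-D3(BJ)/def2-SVP, gas phase. In electronic energy the reaction energy is -54.9 kcal/mol, with zero-point energy -50.8 kcal/mol: this step's correction comes to +4.1 kcal/mol. The correction is a change in zero-point energy, the energy that every vibration keeps even at absolute zero: where two molecules join, part of their translation and rotation turns into new vibrations, which add to the product side's zero-point energy. Across all classes, over 22,029 computed steps in which two molecules become one (none larger than 28 non-hydrogen atoms), the corrections centre on a median of +4.5 kcal/mol, with four in five between +3.4 kcal/mol and +5.6 kcal/mol; so a step of no known class is estimated by its electronic reaction energy plus 4.5 kcal/mol, with 1.1 kcal/mol as the margin. That count is mostly of cycloadditions, though, and a whole class of any kind can lie outside its margin. The 134 steps counted for this class have their median correction at +4.0 kcal/mol, and four in five of the corrections lie between +3.6 kcal/mol and +4.3 kcal/mol; this step lies inside that range. With the class known, add 4.0 kcal/mol to a further step's electronic reaction energy to get the one with zero-point energy, with a margin of 0.4 kcal/mol, as far as that range reaches from the median; such a margin covers the correction alone and says nothing of how accurate either reaction energy is. On this step, by the count of molecules alone, -54.9 kcal/mol plus 4.5 kcal/mol gives -50.4 kcal/mol, 0.4 kcal/mol from the computed -50.8 kcal/mol: inside the count's margin of 1.1 kcal/mol. The class's rule on this step: -54.9 kcal/mol plus 4.0 kcal/mol gives -50.9 kcal/mol, 0.1 kcal/mol from the computed -50.8 kcal/mol, inside the class's margin of 0.4 kcal/mol; of the two the class's rule lands nearer.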